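The forecaster could see the drawn structures of the two reactants and the product, and it could see which bonds change; it could see no number from the calculation. The step as drawn is `C1(c2nnn(CCn3/c(=N/[H])sc4c3[cH:9][cH:4][c:8](c4)OC(F)(F)F)c2)CC1.F[C:3](F)F>>C(Cn1cc(nn1)C1CC1)n1/c(=N/[H])sc2c1[CH:9][C@H:4]([C:8](=C2)OC(F)(F)F)[C:3](F)(F)F`. The step is an addition of a small carbon radical to a ring carbon of a six-membered aromatic ring.

The ring carbon C4 carries a hydrogen and is bonded to C9 and C8, and C8 carries the trifluoromethoxy group. The six-membered ring is fused to a five-membered ring that holds sulfur, nitrogen and the imine unit. In the product C4 bears the trifluoromethyl group as well as its hydrogen, and C4-C3 is the new bond. No bond breaks in the drawing.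

From these structures the forecaster reasoned toward a height and a length. The forecaster thought that attack at C4 would cost the six-membered ring its aromatic character, but it reasoned that the spin could spread onto C9, C8 and the ring fusion. The forecaster reasoned that the fused heterocycle would push electron density into the ring, and it judged that this would suit a radical that strongly seeks electrons. It expected the trifluoromethoxy group to cost little. The forecaster argued that charge transfer from the ring to the radical would help keep the electronic part of the barrier low. It expected the loss of translational and rotational entropy to dominate the free energy barrier. The forecaster reasoned that a strongly exergonic step with a low barrier should have an early transition state, and it expected the forming C4-C3 bond to be long there.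

Gas-phase free energy (low modes treated after Grimme, at 298 K and 1 atm) is meant, measured from the separate molecules. The geometries and energies are those of a neural network potential, OrbMol v2.

Over the whole step the calculation comes to a -12.5 kcal/mol reaction energy between the isolated, relaxed molecules of both sides. Reaching the saddle point takes a 14.6 kcal/mol barrier. The blind forecast of 10.0 kcal/mol for the barrier lay 4.6 kcal/mol too low. The path was traced from one initial conformer.

Next come the ring bonds on either side of C4. The ring shows C4-C9 measuring 1.39 Å in the path's first minimum and a C8-C4 distance of 1.38 Å at the reactant end of the path. The same two bonds show C4-C9 of length 1.42 Å at the transition state and a C8-C4 distance of 1.41 Å in the transition state. Then come a C4-C9 distance of 1.50 Å at the product end and a C8-C4 distance of 1.50 Å at the product end of the path, and the new bond has C4-C3 at 1.54 Å at the product end of the path. The new bond in the optimised saddle point comes to a C4-C3 distance of 2.19 Å in the transition state. The forecast of 2.32 Å for C4-C3 lay 0.13 Å too long. The potential aims to copy ωB97M-V with def2-TZVPD. The energy of the separated reactants was raised by four tenths of a kcal/mol, a shift fitted to DFT on steps of this kind.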